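`[H]/N=[C:2](/C#N)[C:4](=[O:3])[N:5](C)O`

What stands at the reacting atoms as drawn? A carbonyl carbon, C4, lies between an imine carbon, C2, and a nitrogen, N5: `[H]/N=[C:2](/C#N)[C:4](=[O:3])[N:5](C)O>>[O+:3]#[C-:4].[H]/N=[C:2](/C#N)[N:5](C)O`.

A carbon-nitrogen bond forms, a carbon-carbon bond breaks, a carbon-nitrogen bond breaks and a carbon-oxygen double bond becomes a triple bond: this pattern the step shares with the other members of its class, steps that start from one molecule, all from a public data set, all recomputed at one level. For the class it counts which bonds change and which of them share an atom, nothing else in the molecule; no member has more than 10 non-hydrogen atoms.

What does each reacting atom carry in the reactant? This is one open-chain molecule. C2 bears the cyano group and a double bond to the imine nitrogen, which carries a hydrogen. C4 bears the carbonyl oxygen O3 and has single bonds to C2 and N5. N5 bears a methyl group and a hydroxy group, and with C4 and O3 it makes up a hydroxamic acid group.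

Which bonds change, and between which atoms? C4 loses both of its links to the rest of the molecule: C4-C2 breaks and N5-C4 breaks. N5-C2 forms. C4-O3 rises to a triple bond. At the saddle point, C2, C4 and N5 form a three-membered ring, and O3 lies outside it.

What is new in the products? C4 and O3 are now carbon monoxide, with a formal negative charge on C4 and a formal positive charge on O3. In the other product, N5 is bonded directly to C2, and C2 bears N5 where it bore C4.

In this class one molecule passes through the saddle point; its barriers here are measured from the minimum at the reactant end of the path, at B3LYP-D3(BJ)/def2-SVP, gas phase, on that level's own geometries and harmonic frequencies. The zero-point energy is the vibrational energy left at absolute zero; the saddle point's share less the starting point's is added to the electronic barrier. This step has an electronic barrier of 76.7 kcal/mol; with zero-point energy it stands at 73.6 kcal/mol: a correction of -3.1 kcal/mol. Among 61 steps of this class the correction runs from -3.6 kcal/mol to -2.3 kcal/mol in four cases of five, with -3.0 kcal/mol as its median; the step told here lies inside that range. To estimate a further step of this class, take 3.0 kcal/mol off its electronic barrier and expect to be within 0.7 kcal/mol, as for at least four in five counted steps. What the median correction gives here, 73.7 kcal/mol, misses the computed 73.6 kcal/mol by 0.1 kcal/mol: inside the margin.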